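`C[C@H:6](CC#N)[OH:3]`

Start with what sits at the reacting atoms: C6 is the carbinol carbon and bears a methyl group, a cyanomethyl arm, one hydrogen, H6, and the hydroxyl oxygen O3, which in turn bears H3: `C[C@H:6](CC#N)[OH:3]>>C[C:6](CC#N)=[O:3].[H][H]`. In this step a hydrogen-hydrogen bond forms, a carbon-hydrogen bond breaks, a hydrogen-oxygen bond breaks and a carbon-oxygen single bond becomes a double bond; the steps of its class, steps that start from one molecule, taken from two public data sets and computed anew, all share this pattern of bonds between the same elements. The sorting looks at the changing bonds and at which of them share an atom, at nothing beyond in the molecule; the members hold up to 9 non-hydrogen atoms.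

The reactant is a secondary alcohol with a nitrile at the end of its chain, drawn as one stereoisomer with C6 as the stereocentre. It is the only molecule going in: the drawing holds no base, no acid and no second alcohol molecule. No atom carries a formal charge on either side. The two departing hydrogens stand on directly bonded atoms, H6 on C6 and H3 on O3. One methylene group stands between C6 and the cyano carbon, so the cyano group touches no reacting atom directly. C6-H6 breaks, O3-H3 breaks, and H6-H3 forms, which gives dihydrogen as the second product. At the saddle point the reacting atoms C6, O3, H3 and H6 form a ring of four atoms. C6-O3 rises to a double bond and the organic product is a ketone: O3 bears no hydrogen, and C6 bears no hydrogen and is a stereocentre no longer.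

Counted from the minimum at the reactant end of the path: electronic energies, gas phase, geometries from B3LYP-D3(BJ)/def2-SVP throughout. This step's barrier reads 86.6 kcal/mol at B3LYP-D3(BJ)/def2-SVP and 89.0 kcal/mol at ωB97M-V/def2-TZVP, a move by +2.4 kcal/mol. That move has a median of +2.6 kcal/mol in its class (106 steps computed alike) and runs from +1.9 kcal/mol to +5.4 kcal/mol in eight of ten: this step lies inside that span. A median move of +2.6 kcal/mol is less than the scatter around it: the allowance counts for more than the median; take the barrier at B3LYP-D3(BJ)/def2-SVP of a next step computed alike and add the median of its class; the barrier at ωB97M-V/def2-TZVP should lie within 2.8 kcal/mol of that: eight of ten or more of the counted steps lay inside. Left as it stands, this step's 86.6 kcal/mol at B3LYP-D3(BJ)/def2-SVP lies 2.4 kcal/mol from its barrier at ωB97M-V/def2-TZVP; once the median is added the distance is 0.2 kcal/mol (the sum: 89.2 kcal/mol): within the allowance. This step belongs to the 106 steps counted.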